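The bonds to be made and broken can be read from the labels in `CCC[NH2+:2][C@@](OC)(c1c(N2CCNS2(=O)=O)c2cc(Cl)ccc2n1Cc1ccnc(N)c1)[O-:4].c1cc[nH:6][c:9](=[O:1])c1>>CCC[NH:2][C@@](OC)(c1c(N2CCNS2(=O)=O)c2cc(Cl)ccc2n1Cc1ccnc(N)c1)[OH:4].c1cc[n:6][c:9]([OH:1])c1`: O4-H6 and H2-O1 form, N2-H2 and N6-H6 break. The drawing shows a proton relay through 2-pyridone which converts a zwitterionic tetrahedral adduct into the neutral one. In the substrate, N2 bears the propyl group and two hydrogens, H2 among them, and has a formal positive charge. O4 has a formal negative charge and no hydrogen. Both atoms sit on one carbon, and that carbon also holds the methoxy group and the indole ring with the chlorine on it. The pyridone is a ring of six atoms with H6 on N6 and O1 double-bonded to C9, the ring carbon next to N6. So H6 goes from N6 to O4, H2 goes from N2 to O1, and O1-C9 turns into a single bond. On the right of the drawing, neither N2 nor O4 has a formal charge.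

Two hydrogens change partners here, and each has two atoms to sit between. Where does each one sit at the saddle point, and does either lie closer to its new partner than to its old one? On their old partners, H2 and H6 show N2-H2 measuring 1.04 Å at the start of the path and an N6-H6 distance of 1.05 Å at the reactant end of the path. For the two bonds being made, the calculation finds that H2-O1 at the saddle, 1.52 Å, is longer than O4-H6, 1.15 Å. For the two being broken, N2-H2 in the transition structure, 1.09 Å, is shorter than N6-H6, 1.35 Å. On their new partners, H6 and H2 show O4-H6 of length 0.99 Å in the path's last minimum and an H2-O1 distance of 1.01 Å at the path's product end.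

GFN2-xTB yielded the bond orders, of Wiberg's kind. How is H6 shared between O4 and N6, and H2 between O1 and N2? H6 shows an O4-H6 bond order of 0.51 in the transition structure and an N6-H6 bond order of 0.35. H2 shows an H2-O1 bond order of 0.17 and an N2-H2 bond order of 0.71. And the bond between O1 and C9, double on the left and single on the right? That bond has an O1-C9 bond order of 1.40.

How large is the barrier, and where does the step come out? Gas-phase free energy (low modes treated after Grimme, at 298 K and 1 atm) is meant, counted from the reactant-side minimum, save where noted; at the start of the path the molecules lie together as one complex. OrbMol v2 (a neural network potential) provided both energies and geometries. The calculation gives this step a barrier of 2.1 kcal/mol. The balance of the step is a -0.2 kcal/mol reaction energy between the minima at either end, the products lying together as one complex. A single starting conformer stands behind the barrier. The potential approximates ωB97M-V/def2-TZVPD. To match DFT on like steps, the energy of the saddle point was lowered by three tenths of a kcal/mol.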